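What can be read off the drawing alone? The reactant `C[c:9]1o[cH:7][c:4](O)[c:8]1C` is a five-membered ring of four carbons and one oxygen. C9 and C7 both sit next to the ring oxygen. C9 bears a methyl group and C7 bears only a hydrogen. C8, joined to C9, bears the second methyl group, and C4, joined to C7, bears the hydroxy group. In the product `C[C@:9]12O[C@H:7]1[C:4](O)=[C:8]2C` the bond C9-C7 forms across the ring. The drawing then shows a three-membered ring holding the oxygen, joined along that new bond to a four-membered ring of carbons. In the drawn structures C9-C8 drops to a single bond, C4-C7 drops to a single bond, and C4-C8 rises to a double bond.

What would one make of this with no number at hand? The forecaster reasoned that the delocalised bonding of the five ring atoms would be given up. It reasoned that the two small fused rings should make the product costly. The forecaster argued that a ring closure of this electron count should be electronically disfavoured in the ground state. The forecaster judged that the methyl groups and the hydroxy group would offer scant help. A very demanding climb was therefore expected. The forecaster thought that a product so costly should pull the transition state toward itself, so a late one was expected. The forecaster concluded that a single bond-forming event would leave the path with one stage only.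

Before any energy is quoted, what has to be fixed? The convention: the level is B3LYP-D3(BJ)/def2-SVP in the gas phase and the energies are given in electronic energy, unless something else is named; a barrier is counted from the minimum at the reactant end of the path. And the meaning of the bonding terms: by bond order is meant the Wiberg bond order in the IAO basis, by charge the IAO charge.

How high is the climb? The search for the saddle point yields a 97.6 kcal/mol barrier in electronic energy above the minimum at the reactant end of the path at B3LYP-D3(BJ)/def2-SVP in the gas phase. A second level on the same geometry returns a 95.1 kcal/mol barrier in electronic energy above the minimum at the reactant end of the path at ωB97M-V/def2-TZVP//B3LYP-D3(BJ)/def2-SVP in the gas phase. On the height, then: the blind forecast of 68.0 kcal/mol for the barrier in electronic energy above the minimum at the reactant end of the path at B3LYP-D3(BJ)/def2-SVP in the gas phase came out 29.6 kcal/mol too low.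

Where does the saddle point stand along the bond changes? The transition state lies at 18% of the stretch of the path in which the bonds change. As to its position, the blind forecast that the transition state would be late does not hold: judged by how far the bond changes have come, the transition state is early.

What does the new bond look like shortly past that place? The thing to look at is the distance between the two carbons beside the oxygen: 26% into the stretch of the path in which the bonds change, the electronic energy at B3LYP-D3(BJ)/def2-SVP in the gas phase stands at 97.3 kcal/mol above the minimum at the reactant end of the path; C9-C7 is 1.96 Å long (bond order 0.49).

Does the path pause anywhere on its way onward? The blind forecast that the path would run in one stage holds: the path runs in one stage.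

What remains to be asked is where the energy and the new bond stand close to the product end. In the calculation, 95% into the stretch of the path in which the bonds change, the electronic energy at B3LYP-D3(BJ)/def2-SVP in the gas phase stands at 71.9 kcal/mol above the minimum at the reactant end of the path; C9-C7 is 1.57 Å long (bond order 0.90).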